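`CO[C:5]1=[CH:9]C[CH:8]=[CH:1]1.N#C[C:3]#[CH:2]`

C9-C3 and C8-C2 are the two bonds that have to be made in `CO[C:5]1=[CH:9]C[CH:8]=[CH:1]1.N#C[C:3]#[CH:2]>>CO[C:5]1=[CH:1][C@H:8]2C[C@@H:9]1[C:3](C#N)=[CH:2]2`, and none has to be broken outright, although four bonds already present change their order. The step drawn here, read from left to right, is a Diels-Alder reaction with an alkyne as the dienophile. The diene is a cyclopentadiene carrying a methoxy group. Its five-membered ring holds C5, C9, C8, C1 and one unlabelled methylene carbon, which is bonded to both C9 and C8. The two double bonds of the diene are C9-C5 and C1-C8, joined by the single bond C5-C1. C9 and C8 are the ends of the diene, and each bears one hydrogen. Of the two inner carbons, C1 bears a hydrogen and C5 bears the oxygen of the methoxy group. The dienophile is cyanoacetylene, whose triple bond is C3-C2: C2 is the terminal carbon and bears a hydrogen, while C3 bears the cyano group. Both partners are unsymmetrical, and the pairing drawn joins C9, the diene end next to the methoxy-bearing carbon, to the cyano-bearing C3, and the other diene end, C8, to C2. As C9-C3 and C8-C2 form, C9-C5 and C1-C8 each drop to a single bond, C5-C1 rises to a double bond, and the triple bond C3-C2 becomes a double bond. At the saddle point the reacting atoms form a ring of six atoms. The product is a norbornadiene: a new six-membered ring is spanned by the methylene carbon, with C9 and C8 as bridgehead carbons that each bear a hydrogen. Its two double bonds carry the methoxy group at C5 and the cyano group at C3. Counted from the separated molecules; in this class two molecules meet at the saddle point; all at B3LYP-D3(BJ)/def2-SVP in the gas phase, the geometries and harmonic frequencies too. Zero-point energy is what a molecule's vibrations keep at absolute zero; a barrier takes in its change from starting point to saddle point. In electronic energy 10.0 kcal/mol, with zero-point energy 11.3 kcal/mol: this reaction's correction comes to +1.3 kcal/mol. In the 78 reactions counted for this class the median correction is +1.0 kcal/mol, four in five from +0.6 kcal/mol to +1.2 kcal/mol. For a further reaction of the class: its electronic barrier plus 1.0 kcal/mol, margin 0.4 kcal/mol: enough in at least four of five counted reactions. Here: 11.0 kcal/mol by the sum, 11.3 kcal/mol by the calculation: 0.3 kcal/mol apart, inside the margin.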